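In `C[C:9](C)=[CH2:6].CN[CH2:3][NH2:4]>>[H]/[N:4]=[CH:3]\NC.C[CH:9](C)[CH3:6]`, C9-H3 and C6-H4 have to be made, and H3-C3 and H4-N4 have to be broken. Two carbon-hydrogen bonds form, a carbon-hydrogen bond breaks, a hydrogen-nitrogen bond breaks, a carbon-nitrogen single bond becomes a double bond and a carbon-carbon double bond becomes a single bond: this step and the other members of its class, steps that start from two molecules, taken from a public data set and computed anew, share this pattern of bonds. In the steps of one class the same bonds change and the same ones share an atom; the members have at most 10 non-hydrogen atoms.

Which molecules meet? One is isobutene, `[CH2:6]=[C:9](C)C`: C9 carries two methyl groups and is doubly bonded to C6, a methylene end. The other is a diamine, `CN[CH2:3][NH2:4]`, whose carbon C3 is a methylene group between a methylamino nitrogen and N4, the nitrogen of an amino group.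

Which atoms give and take the hydrogens? H3 is one of the two hydrogens on C3 and goes to C9; H4 is one of the two hydrogens on N4 and goes to C6. C3 and N4 are bonded to each other, as are C9 and C6, so each molecule gives or takes its two hydrogens at one pair of neighbouring atoms.

What shape do the reacting atoms take? At the saddle point C9, C6, H4, N4, C3 and H3 form a ring of six atoms.

What is new in the products? C3-N4 rises to a double bond, and C9-C6 drops to a single bond. The products are a formamidine, `[H]/[N:4]=[CH:3]\NC`, with one hydrogen on C3 and one on N4, and isobutane, `C[CH:9](C)[CH3:6]`, with the former H3 on C9 and C6 now a methyl group holding the former H4.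

Geometries from B3LYP-D3(BJ)/def2-SVP; on them electronic energies in the gas phase, barriers from the separated molecules.

+0.2 kcal/mol: by so much this step's barrier moves from M06-2X/def2-TZVP, 46.0 kcal/mol, to ωB97M-V/def2-TZVP, 46.2 kcal/mol. The 62 steps of its class computed alike show +0.6 kcal/mol in the median for that change, eight of ten between -0.1 kcal/mol and +1.1 kcal/mol: this step lies inside that span. The class moves by +0.6 kcal/mol in the median, by less than its allowance; on a single step the median may help or not; for a next step computed alike expect the barrier at ωB97M-V/def2-TZVP within 0.7 kcal/mol of its barrier at M06-2X/def2-TZVP plus the class's median: the sum lay that near in eight of ten or more of the steps counted. Taken as it is, this step's barrier at M06-2X/def2-TZVP misses the one at ωB97M-V/def2-TZVP by 0.2 kcal/mol; adding the median gives 46.6 kcal/mol and leaves 0.4 kcal/mol: within the allowance; for this one step adding the median widens the miss. This step is one of the 62 steps counted.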